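`F[C+]([CH:2]=[CH2:8])[CH:6]=[CH2:4]`

One bond has to be made here: C8-C4, joining the methylene ends of the two vinyl arms of the cation `F[C+]([CH:2]=[CH2:8])[CH:6]=[CH2:4]`. No bond has to be broken outright. C8-C2 drops to a single bond, and C6-C4 drops to a single bond. In the reactant the positive charge is drawn on the carbon that bears the fluorine, with one vinyl arm running through C2 to C8 and the other through C6 to C4. In the product `FC1=[CH:6][CH2:4][CH2:8][CH+:2]1` the chain has closed into a five-membered ring made of the fluorine-bearing carbon, C6, C4, C8 and C2. The drawn double bond runs from the fluorine-bearing carbon to C6, and the positive charge is drawn on C2.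

As somebody planning a ring closure, I ask how high the barrier to closing this ring is. What figure does each level of theory give for the same saddle point? And what reaction energy goes with it?

The saddle point and the minima on both sides were optimised at B3LYP-D3(BJ)/def2-SVP in the gas phase. Every other level here is a single-point energy on those geometries. What follows is electronic energy at B3LYP-D3(BJ)/def2-SVP in the gas phase wherever nothing else is named, with each barrier counted from the reactant at its lowest located minimum. In the calculation, closing the ring takes a barrier of 18.7 kcal/mol in electronic energy above the reactant at its lowest located minimum at B3LYP-D3(BJ)/def2-SVP in the gas phase.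

With the dispersion term left off and the basis set kept, the figure is a barrier of 20.2 kcal/mol in electronic energy above the reactant at its lowest located minimum at B3LYP/def2-SVP//B3LYP-D3(BJ)/def2-SVP in the gas phase. Still without the dispersion term, a change of basis set gives a barrier of 19.9 kcal/mol in electronic energy above the reactant at its lowest located minimum at B3LYP/6-31G(d)//B3LYP-D3(BJ)/def2-SVP in the gas phase. Back with the dispersion term, another basis set gives a barrier of 17.7 kcal/mol in electronic energy above the reactant at its lowest located minimum at B3LYP-D3(BJ)/def2-TZVP//B3LYP-D3(BJ)/def2-SVP in the gas phase. A change to a second functional, on the original basis set, gives a barrier of 16.2 kcal/mol in electronic energy above the reactant at its lowest located minimum at PBE0-D3(BJ)/def2-SVP//B3LYP-D3(BJ)/def2-SVP in the gas phase.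

Now the two ends of the step, the open cation and the ring cation. The calculation arrives at a -6.2 kcal/mol reaction energy in electronic energy between the separate, relaxed molecules of the two sides at B3LYP-D3(BJ)/def2-SVP in the gas phase. With the dispersion term left off, the figure is a -5.3 kcal/mol reaction energy in electronic energy between the separate, relaxed molecules of the two sides at B3LYP/def2-SVP//B3LYP-D3(BJ)/def2-SVP in the gas phase. The change of basis set gives a -4.9 kcal/mol reaction energy in electronic energy between the separate, relaxed molecules of the two sides at B3LYP/6-31G(d)//B3LYP-D3(BJ)/def2-SVP in the gas phase. Another basis set, with the dispersion term back, gives a -5.5 kcal/mol reaction energy in electronic energy between the separate, relaxed molecules of the two sides at B3LYP-D3(BJ)/def2-TZVP//B3LYP-D3(BJ)/def2-SVP in the gas phase. The second functional gives a -12.8 kcal/mol reaction energy in electronic energy between the separate, relaxed molecules of the two sides at PBE0-D3(BJ)/def2-SVP//B3LYP-D3(BJ)/def2-SVP in the gas phase.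

Now the barriers again, each set against the level on which the geometries were optimised. For the dispersion term alone, at B3LYP-D3(BJ)/def2-SVP, in electronic energy, the D3(BJ) dispersion term lowers the barrier, counted from the reactant at its lowest located minimum, by 1.5 kcal/mol. Next, going from B3LYP-D3(BJ)/def2-SVP to B3LYP/6-31G(d)//B3LYP-D3(BJ)/def2-SVP, in electronic energy in the gas phase, raises the barrier, counted from the reactant at its lowest located minimum, by 1.2 kcal/mol. Finally, going from B3LYP-D3(BJ)/def2-SVP to PBE0-D3(BJ)/def2-SVP//B3LYP-D3(BJ)/def2-SVP, in electronic energy in the gas phase, lowers the barrier, counted from the reactant at its lowest located minimum, by 2.5 kcal/mol.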